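The forecaster thought at once of a ring contraction. In `N[c:2]1[cH:6][nH][o:4][c:5]1=[O:3]` the ring oxygen O4 sits between the ring nitrogen and the carbonyl carbon C5. In `N[C:2](=[C:5]=[O:3])[C@H:6]1N[O:4]1` the same oxygen is bonded to C6 and to the nitrogen in a ring of three atoms, and C5 has become the middle carbon of a cumulated unit that runs from C2 to O3. So C5-O4 breaks and C6-O4 forms, and the reacting atoms C2, C5, O4 and C6 close a ring of four atoms at the transition state.

What would such a change cost? The forecaster reasoned that the five-membered ring spreads the lone pair of its nitrogen and the carbonyl group over the carbon-carbon double bond, and that the amino group on C2 adds to this. It reasoned that the product gives all of that up for a three-membered ring with two electronegative atoms and a reactive cumulated unit. The forecaster judged that the amino group and the nitrogen lone pair would not make up for the change. The product was therefore expected to lie high above the reactant, and the barrier was expected to be costly.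

Where would the transition state lie along the way? The forecaster argued that a product so high in energy should lend its look to the transition state. It expected the old bond from O4 to C5 to be largely broken there. The new bond from O4 to C6 should, in the forecaster's view, be substantially made yet still stretched beyond its final length.

How do the two bonds stand at the saddle point? The old bond starts from a C5-O4 distance of 1.38 Å at the reactant end of the path, and the new one ends at a C6-O4 distance of 1.39 Å at the product end of the path. Between these ends the calculation gives lengths of 1.82 Å for C6-O4 and 2.03 Å for C5-O4 at the transition state. The saddle point has a single imaginary frequency of 717i cm-1, and of the stretching of the two forming and breaking bonds in the imaginary mode, C6-O4 makes up 82%.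

How far has each bond changed? A word on the bookkeeping: charges are IAO charges and bond orders are Wiberg bond orders in the IAO basis, at B3LYP-D3(BJ)/def2-SVP. The calculation finds that C5-O4 has covered 69% of the way to its product bond order at the transition state, while C6-O4 has covered 44% of the way to its product bond order. On the sequence, along the path C5-O4 changes before C6-O4, and the path has a single stage. For the pair, the two forming and breaking bonds have made 57% of their change in bond order on average at the transition state.

What happens to the migrating oxygen on the way? The calculation puts -0.24 e on O4 at the reactant end of the path and -0.42 e on O4 at the transition state. The carbon that receives it carries -0.12 e on C6 at the reactant end of the path and 0.17 e on C6 at the transition state.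

How high is the climb? For the energies, barriers are counted from the minimum at the reactant end of the path; unless something else is named they are given in electronic energy, in the gas phase, at ωB97M-V/def2-TZVP//B3LYP-D3(BJ)/def2-SVP. The calculation gives an 82.4 kcal/mol barrier in electronic energy above the minimum at the reactant end of the path at ωB97M-V/def2-TZVP//B3LYP-D3(BJ)/def2-SVP in the gas phase. The two ends of the path are separated by a reaction energy of 51.1 kcal/mol in electronic energy between the minima at the two ends of the path at ωB97M-V/def2-TZVP//B3LYP-D3(BJ)/def2-SVP in the gas phase.

What became of the guesses? On the new bond, the blind forecast of 1.75 Å for C6-O4 at the transition state came out 0.07 Å too short, which counts as a hit. On the old bond, the forecast of 2.05 Å for C5-O4 came out 0.02 Å too long, which counts as a hit. On the place of the saddle point along the path, the blind forecast that the transition state would be late does not hold: the transition state is central. On the energy, the blind forecast of 58.0 kcal/mol for the barrier in electronic energy above the minimum at the reactant end of the path at ωB97M-V/def2-TZVP//B3LYP-D3(BJ)/def2-SVP in the gas phase came out 24.4 kcal/mol too low.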